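`COC(OC)S[C:3]([O:8][CH2:1][CH:7]=[CH2:5])=[S:6]`

Start with the ring of six atoms in which the bonds change, C1, C7, C5, S6, C3 and O8, and keep the reaction as drawn in front of you: `COC(OC)S[C:3]([O:8][CH2:1][CH:7]=[CH2:5])=[S:6]>>COC(OC)S[C:3](=[O:8])[S:6][CH2:5][CH:7]=[CH2:1]`. The step drawn here, read from left to right, is a [3,3] rearrangement of an O-allylic thiono compound to the S-allylic thiolo compound, drawn as one step. What do you have on the left? A thiocarbonyl compound: S6 is the thiocarbonyl sulfur on C3, and O8 holds a three-carbon chain through its methylene end, C1, with C7 in the middle of the chain and the second methylene end, C5, at its far tip. And on the right? A carbonyl compound: O8 is now the carbonyl oxygen on C3, and the same chain is bound to S6 through C5. Which bonds are new, and which are gone? S6-C5 forms, joining the sulfur to the far tip of the chain, and O8-C1 breaks, parting the chain from oxygen. Around the ring, C3-O8 rises to a double bond and S6-C3 drops to a single bond, while C1-C7 rises to a double bond and C7-C5 drops to a single bond. What sits at the reacting atoms beyond that? C3 bears a second sulfur outside the ring, and this sulfur carries a carbon with two methoxy groups. C7 carries one hydrogen, and C1 and C5 carry two each.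

Each reaction energy is the difference between the reactant and the product, each at its lowest located minimum: what the product side has, less what the reactant side has; everything here is at B3LYP-D3(BJ)/def2-SVP in the gas phase, the geometries and harmonic frequencies too; the class is one in which one molecule becomes another. A correction of -0.8 kcal/mol leads from this step's reaction energy of -13.1 kcal/mol in electronic energy to -13.9 kcal/mol with zero-point energy. Every vibration keeps some energy even at absolute zero, its zero-point energy; as many molecules leave as entered, and what changes is how stiff the vibrations are. Over all 14,077 computed steps in which one molecule becomes another, whatever their class, none larger than 26 non-hydrogen atoms, the middle one of the corrections is 0.0 kcal/mol; four in five stay between -0.9 kcal/mol and +1.8 kcal/mol; so a step of no known class is estimated by its electronic reaction energy unchanged, with 1.8 kcal/mol as the margin. -0.8 kcal/mol is the median correction of 344 counted steps of this one class; four in five of them lie from -1.0 kcal/mol to -0.7 kcal/mol; this step's own correction lies inside that range. The finer rule puts the reaction energy with zero-point energy of a further step of the class at its electronic reaction energy less 0.8 kcal/mol, margin 0.2 kcal/mol (how far that range reaches from its median); a margin here is on the correction alone, not on the reaction energy's own accuracy. On this step the coarser rule adds nothing: -13.1 kcal/mol against -13.9 kcal/mol computed, 0.8 kcal/mol apart, inside the coarser rule's margin of 1.8 kcal/mol. The class's rule on this step: -13.1 kcal/mol less 0.8 kcal/mol gives -13.9 kcal/mol, which is the computed value to the tenth; on this step the class's rule is the closer of the two.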